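Question: which bonds change in the step `COC(=O)O[C:5]1=[C:6](C(=O)OC)[C@H:4]2O[C@@H:9]1[CH:1]=[CH:3]2>>COC(=O)O[c:5]1[c:6](C(=O)OC)[cH:4]o[cH:9]1.[CH:3]#[CH:1]`, and how high is its barrier?

The groups can be read straight from the drawing. C5 carries the methyl carbonate group through an oxygen atom, C6 carries the methyl ester group, and these two carbons are joined by a double bond. C4 stands next to C6 and C9 stands next to C5. Both are bridgehead carbons, each with one hydrogen, and a single bridging oxygen links them. C1 and C3 each carry one hydrogen and no other group. They are joined to each other by the second double bond of the bicycle, with C3 on C4 and C1 on C9. The carbons C1, C3, C4, C6, C5 and C9 make a six-membered ring, and the oxygen bridge divides it into two five-membered rings that share that oxygen.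

Now the two sides of the arrow can be set against each other. On the right stand a furan that keeps both substituents and acetylene, the two-carbon fragment made of C1 and C3. The atom count is simple: the bicycle loses two carbons and two hydrogens, and no formal charge appears on either side. To get from left to right, the links between that fragment and the bridgeheads must be cut. C4-C3 breaks and C9-C1 breaks in the same step. The fragment leaves as acetylene, so C1-C3 rises to a triple bond. In the ring left behind, C4-C6 rises to a double bond, C5-C9 rises to a double bond, and C6-C5 drops to a single bond. The bridging oxygen keeps its bonds to C4 and C9 and becomes the ring oxygen of the furan. The substituents stay on C5 and C6, the two furan carbons that have no bond to that oxygen. As drawn, the step is the reverse of a Diels-Alder addition of acetylene across a furan.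

No structure was relaxed in a solvent: each number there rests on single points at the gas-phase geometries and is set against the gas phase; energies are electronic, at B3LYP-D3(BJ)/def2-SVP, the barrier counted from the minimum at the reactant end of the path; 0.5 kcal/mol or less counts as about the same. The calculation gives this step a barrier of 38.7 kcal/mol in the gas phase. The conductor-like model raises the barrier by 0.5 kcal/mol in acetonitrile and raises it by 0.2 kcal/mol in toluene: both count as about the same as in the gas phase. SMD raises the barrier by 1.7 kcal/mol in acetonitrile and raises it by 1.7 kcal/mol in toluene. Between the conductor-like model and SMD the barrier differs most for toluene: by 1.5 kcal/mol, SMD's being the higher. Charges are IAO charges. The labelled atoms are, as drawn, the ring carbons C1, C3, C4, C5, C6 and C9: the bonds that change at them are C4-C3 and C9-C1, which break, and C4-C6, C5-C9, C1-C3 and C6-C5, which change their order. Signs aside, the labelled atoms bear about as much charge at the transition state as at the reactant end of the path. Of every 100 steps computed alike whose labelled atoms bear about as much charge, signs aside, at the transition state, acetonitrile in the conductor-like model lowers the barrier in 47, leaves it about the same in 35 and raises it in 18: this step is one of the 35 with about the same barrier; in SMD acetonitrile raises this step's barrier.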